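Two isopropyl groups and a methylene carbon sit on the boron in `CC(C)[B:3](C(C)C)[CH2:8][C:6](C)=[O:1]>>CC(C)[B:3](C(C)C)[O:1][C:6](C)=[CH2:8]`. That boron is B3, and the methylene carbon is C8. Each isopropyl group is tied to B3 through its central carbon, and these two groups take no part in the bond changes. C8 carries two hydrogens and has one further neighbour, the carbonyl carbon C6. C6 bears a methyl group and is double-bonded to the oxygen O1. On the left, then, B3 and O1 are linked through the chain of C8 and C6, and the oxygen has no bond to boron. Both sides are neutral as drawn and hold the same atoms, with one molecule going to one molecule. As drawn, from left to right, this step is a 1,3-shift of boron from carbon to oxygen in an alpha-boryl ketone.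

Four bonds change, all of them among B3, C8, C6 and O1. B3-O1 forms, and B3-C8 breaks, so the boron trades its carbon partner C8 for the oxygen. C8-C6 rises to a double bond, and C6-O1 drops to a single bond. What is new on the right is the boron-oxygen link and the carbon-carbon double bond: O1 now bridges B3 and C6, C6 bears the methyl group, O1 and the double bond, and C8 is a terminal methylene end. B3 is still bound to three atoms, two of them the isopropyl carbons. The two hydrogens on C8 and the three on the methyl group stay where they are.

Barriers from the reactant at its lowest located minimum, in electronic energy, in the gas phase, on geometries optimised at B3LYP-D3(BJ)/def2-SVP. From B3LYP-D3(BJ)/def2-SVP to ωB97M-V/def2-TZVP this step's barrier goes from 9.0 kcal/mol to 6.6 kcal/mol: by -2.4 kcal/mol. That move has a median of -1.9 kcal/mol in its class (50 steps computed alike) and runs from -2.9 kcal/mol to -0.8 kcal/mol in eight of ten: this step lies inside that span. A next step of this class computed alike: its barrier at B3LYP-D3(BJ)/def2-SVP plus the class's median, give or take 1.1 kcal/mol, is what to expect at ωB97M-V/def2-TZVP: it held in eight of ten or more of these steps. For this step the sum is 7.1 kcal/mol and the barrier at ωB97M-V/def2-TZVP 6.6 kcal/mol: 0.5 kcal/mol apart, within the allowance; with nothing added the two barriers lie 2.4 kcal/mol apart; this step is itself among the 50 steps counted.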